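`Br[C@@H:1]1[CH2:9][C:6](c2ccccc2)=[N:4]1`

C9-C1, C9-C6, N4-C1 and C6-N4 are the four bonds at stake in `Br[C@@H:1]1[CH2:9][C:6](c2ccccc2)=[N:4]1>>Br/[CH:1]=[N:4]/[C:6](c1ccccc1)=[CH2:9]`. As drawn, from left to right, this step is a four-electron ring opening of a 1-azetine.

What does the starting molecule hold? `Br[C@@H:1]1[CH2:9][C:6](c2ccccc2)=[N:4]1` is a ring of four atoms, closed in the sequence C1, C9, C6, N4 and back to C1. Three of its ring bonds, C9-C1, C9-C6 and N4-C1, are drawn single. The fourth, C6-N4, is drawn double.

What sits on each of these atoms? C1 carries a bromine atom and one hydrogen, and it is the one stereocentre of the molecule. C9 is a methylene group with two hydrogens. C6 carries a phenyl group. N4 carries no substituent, and its bonds run to C1 and C6 alone.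

Which bonds change, and in which way? C9-C1 breaks, and it is the one bond that is lost. No new connection between atoms forms anywhere in the step. C6-N4 drops to a single bond. C9-C6 rises to a double bond. N4-C1 rises to a double bond. The bond from C1 to bromine and the bond from C6 to the phenyl group stay as they are.

What is new in the product? `C=C(/N=C/Br)c1ccccc1` is an open chain in which the four-membered ring is gone. Its nitrogen now has a double bond to the carbon that bears bromine and a single bond to the carbon that bears phenyl, and the chain ends in a terminal methylene. The stereocentre is gone as well, and the new carbon-nitrogen double bond is drawn with bromine and the phenyl-bearing carbon on opposite sides.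

In this class one molecule passes through the saddle point; level, geometries and harmonic frequencies: B3LYP-D3(BJ)/def2-SVP, gas phase; both barriers count from the reactant at its lowest located minimum. The energy that vibrations keep at absolute zero, the zero-point energy, differs between starting point and saddle point: that difference is added. In electronic energy 31.0 kcal/mol, with zero-point energy 29.1 kcal/mol: this reaction's correction comes to -1.9 kcal/mol. In the 329 reactions counted for this class the median correction is -1.8 kcal/mol, four in five from -2.1 kcal/mol to -1.5 kcal/mol. For a further reaction of the class: its electronic barrier less 1.8 kcal/mol, margin 0.3 kcal/mol: enough in at least four of five counted reactions. For this reaction the median correction gives 29.2 kcal/mol, the computed barrier 29.1 kcal/mol: a gap of 0.1 kcal/mol, inside the margin.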